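Question: for the cycloaddition `COC(=O)[C:9]#[N+:8][N-:3]C.N#C[C:6]#[CH:5]>>COC(=O)[c:9]1[n:8][n:3](C)[cH:5][c:6]1C#N`, how high is the barrier at each level of theory applied to the same set of optimised structures?

The bonds change within a ring of five reacting atoms at the saddle point: N3, N8, C9, C6 and C5. Three of them come from `COC(=O)[C:9]#[N+:8][N-:3]C`, where C9 carries the methyl ester group, N8 bears the formal positive charge, and N3 bears the formal negative charge and a methyl group. The other two come from `N#C[C:6]#[CH:5]`, where C6 carries the cyano group and C5 carries a hydrogen. Two bonds form: C9-C6 is a new bond and N3-C5 is a new bond. As drawn, the C9-N8 triple bond of the first molecule becomes a ring bond of the product, and so does the C6-C5 triple bond of the alkyne. The product `COC(=O)[c:9]1[n:8][n:3](C)[cH:5][c:6]1C#N` is a five-membered ring with two adjacent nitrogen atoms, with the ester group and the cyano group on neighbouring carbon atoms.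

The saddle point and the minima on both sides were optimised at B3LYP-D3(BJ)/def2-SVP, and every other level is a single point on those geometries. What is open is this: how high is the barrier at the geometry's own level, what does each of the other four levels give, and by how much does each differ from the first? One convention comes before the energies: unless something else is named, an energy here is an electronic energy at B3LYP-D3(BJ)/def2-SVP in the gas phase, and a barrier is counted from the separated molecules.

At the geometry's own level the calculation finds a barrier in electronic energy above the separated molecules at B3LYP-D3(BJ)/def2-SVP in the gas phase that comes to 1.8 kcal/mol. The next level yields a barrier in electronic energy above the separated molecules at M06-2X/6-311+G(d,p)//B3LYP-D3(BJ)/def2-SVP in the gas phase that comes to 5.7 kcal/mol. With the other basis set the result is a barrier in electronic energy above the separated molecules at M06-2X/def2-TZVP//B3LYP-D3(BJ)/def2-SVP in the gas phase that comes to 7.3 kcal/mol. Turning to the third family of levels, on the same geometries, one obtains a barrier in electronic energy above the separated molecules at ωB97X-D/def2-SVP//B3LYP-D3(BJ)/def2-SVP in the gas phase that comes to 4.5 kcal/mol. The remaining level has a barrier in electronic energy above the separated molecules at ωB97X-D/def2-TZVP//B3LYP-D3(BJ)/def2-SVP in the gas phase that comes to 7.6 kcal/mol.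

How much energy does the step release? At the geometry's own level the computed value is a reaction energy in electronic energy between the separate, relaxed molecules of the two sides at B3LYP-D3(BJ)/def2-SVP in the gas phase that comes to -114.3 kcal/mol. The other four levels give, in turn, a reaction energy in electronic energy between the separate, relaxed molecules of the two sides at M06-2X/6-311+G(d,p)//B3LYP-D3(BJ)/def2-SVP in the gas phase that comes to -116.5 kcal/mol and a reaction energy in electronic energy between the separate, relaxed molecules of the two sides at M06-2X/def2-TZVP//B3LYP-D3(BJ)/def2-SVP in the gas phase that comes to -114.4 kcal/mol. Then come a reaction energy in electronic energy between the separate, relaxed molecules of the two sides at ωB97X-D/def2-SVP//B3LYP-D3(BJ)/def2-SVP in the gas phase that comes to -124.5 kcal/mol and a reaction energy in electronic energy between the separate, relaxed molecules of the two sides at ωB97X-D/def2-TZVP//B3LYP-D3(BJ)/def2-SVP in the gas phase that comes to -116.1 kcal/mol.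

Now the shifts of the barrier against the geometry's own level, in the same order. Going from B3LYP-D3(BJ)/def2-SVP to M06-2X/6-311+G(d,p)//B3LYP-D3(BJ)/def2-SVP, in electronic energy in the gas phase, raises the barrier, counted from the separated molecules, by 3.9 kcal/mol. Going from B3LYP-D3(BJ)/def2-SVP to M06-2X/def2-TZVP//B3LYP-D3(BJ)/def2-SVP, in electronic energy in the gas phase, raises the barrier, counted from the separated molecules, by 5.5 kcal/mol. Going from B3LYP-D3(BJ)/def2-SVP to ωB97X-D/def2-SVP//B3LYP-D3(BJ)/def2-SVP, in electronic energy in the gas phase, raises the barrier, counted from the separated molecules, by 2.7 kcal/mol. Going from B3LYP-D3(BJ)/def2-SVP to ωB97X-D/def2-TZVP//B3LYP-D3(BJ)/def2-SVP, in electronic energy in the gas phase, raises the barrier, counted from the separated molecules, by 5.8 kcal/mol.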